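Notes on this step, for later. As drawn: `Cc1cc(Cl)ccc1OCC(=O)N(C[CH:7]=[CH2:2])c1c(O)ccc(C(C)C)[c:4]1>>Cc1cc(Cl)ccc1OCC(=O)N1C[C@H:7]([CH2:2])[c:4]2c(C(C)C)ccc(O)c21`. C4 is the aryl radical centre and bears no substituent. Its two ring neighbours carry the isopropyl group and the amide nitrogen. The hydroxyl group sits on the next ring carbon past the nitrogen-bearing one. That nitrogen also holds the allyl group and an acyl group, whose chain runs through an ether oxygen to a second benzene ring with chloro and methyl substituents. In the allyl group a methylene links the nitrogen to C7, which bears one hydrogen and is double-bonded to the terminal methylene C2. In kind, the step is a closure of a five-membered ring by an aryl radical at an allyl group. One bond forms, C7-C4. C2-C7 becomes single. In the product C7 is a ring member and a stereocentre, and C2 is a methylene radical outside the ring.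

How close are C7 and C4 at the saddle point, and how long is C2-C7 there? The saddle point shows a C7-C4 length of 2.29 Å at the saddle, with C2-C7 of length 1.35 Å in the transition state. Beside that stand C2-C7 measuring 1.32 Å at the start of the path and C2-C7 measuring 1.48 Å at the path's product end. The new bond has C7-C4 of length 1.53 Å at the product end of the path.

Now, what is the barrier? For the energies, the zero is the reactant-side minimum, in gas-phase free energy (low modes treated after Grimme, at 298 K and 1 atm). A neural network potential named OrbMol v2 provided both energies and geometries. The calculation puts the step at a barrier of 4.8 kcal/mol. And where does the step finish? It closes with a reaction energy of -29.7 kcal/mol, from start to end of the path. The path was followed from one initial conformer. The potential imitates ωB97M-V/def2-TZVPD.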